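Which groups sit on or next to the reacting atoms in `C[C:8]([CH3:7])=[C:9](C)[N-:2][N+:10]#[C:5]c1ccco1>>C[C:8](=[CH2:7])/[C:9](C)=[N:2]\[N:10]=[CH:5]\c1ccco1`? C5 bears a furan ring. C7 is a methyl carbon, and H7 is one of its three hydrogens. C8, the carbon bearing that methyl group, carries another methyl group. C9, joined to C8, bears a methyl group of its own.

The step drawn here, read from left to right, is a [1,6] shift of hydrogen from a methyl group, cis to the dipole on the far carbon of the vinyl group, to the nitrile carbon of an N-vinyl nitrile imine, giving an azine.

This shift is one of two rival steps of this nitrile imine, and this calculation does not show it to beat the other, ring closure to a 4H-pyrazole.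

What is each molecule as drawn? On the left stands `C[C:8]([CH3:7])=[C:9](C)[N-:2][N+:10]#[C:5]c1ccco1`, with a formal minus charge on N2 and a formal plus charge on N10. On the right stands `C=C(C)/C(C)=N\N=C\c1ccco1`, which bears no formal charge.

Which bonds are new on the product side, and which are gone? The H7-C5 bond is new, and the H7-C7 bond is gone. The chain that links these two carbons runs through C7, C8, C9, N2, N10 and C5: six atoms with both ends counted.

How do the drawn bonds along that chain differ? C7-C8 rises to a double bond, and C7 becomes a methylene end. C9-N2 rises to a double bond. C8-C9 drops to a single bond. N10-C5 is drawn triple on the left and double on the right.

The two reaction energies told here are taken between the reactant and the product, each at its lowest located minimum, as the product side's energy less the reactant side's; the class is one in which one molecule becomes another; the geometries, the harmonic frequencies and the energies all come from one level, B3LYP-D3(BJ)/def2-SVP in the gas phase; each species counts as an ideal gas at 1 atm, 298.15 K; what is called the entropy term is minus the temperature times the change of entropy: plus where entropy is lost, minus where it is gained.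

A correction of +1.3 kcal/mol leads from this step's reaction energy of -20.0 kcal/mol in electronic energy to -18.7 kcal/mol in free energy.

The entropy term alone comes to +1.2 kcal/mol: as many molecules leave as entered, and what changes is mostly vibration; the remaining +0.1 kcal/mol of the correction comes from zero-point energy and thermal enthalpy.

Whatever the class, over 17,607 computed steps in which one molecule becomes another, the largest with 26 non-hydrogen atoms, +0.1 kcal/mol is the median correction, and from -1.6 kcal/mol to +3.1 kcal/mol lie four in five; for a step whose class is not counted, that gives the rule by the count of molecules: the electronic reaction energy as it stands, margin 3.0 kcal/mol.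

Counting this class alone, 99 steps give a median correction of +1.4 kcal/mol, four in five between +0.6 kcal/mol and +2.5 kcal/mol; the step told here stands inside that range.

With the class known, add 1.4 kcal/mol to a further step's electronic reaction energy to get the one in free energy, with a margin of 1.1 kcal/mol, and at least four in five of the counted corrections lie that near the median; such a margin covers the correction alone and says nothing of how accurate either reaction energy is; a class whose margin is over half of its median (1.1 kcal/mol on 1.4 kcal/mol) settles the correction's sign in four cases of five and leaves its size between +0.6 kcal/mol and +2.5 kcal/mol: the sign carries over, the amount does not.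

This step by the count of molecules: -20.0 kcal/mol unchanged, against -18.7 kcal/mol from the calculation, a gap of 1.3 kcal/mol, inside the count's margin of 3.0 kcal/mol.

The class's rule yields -20.0 kcal/mol plus 1.4 kcal/mol, that is -18.6 kcal/mol, and leaves 0.1 kcal/mol to the computed -18.7 kcal/mol: inside the class's margin of 1.1 kcal/mol; of the two the class's rule lands nearer. This step's electronic reaction energy is better taken from ωB97M-V/def2-TZVP, which on the same geometries gives -27.2 kcal/mol.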